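Same atoms and same bonds at both ends of this step, and one drawing serves for start and finish: `c1c(C(=O)Nc2c(c(c3n(ncn3)c2)[CH2:10][N:5]2[CH2:9][C@H:1]([CH3:2])[N:3]([C:7](CC(C(F)(F)F)C(F)(F)F)=[O:6])[CH2:4][CH2:8]2)C)cnc(C)c1`. The moving part is the ring C8-C4-N3-C1-C9-N5, with its nitrogens N3 and N5 facing each other across it. The amide carbonyl C7 sits on N3, the methyl C2 on C1, and the methylene C10 on N5, which leads out to the fused heteroaryl system. The motion is a piperazine ring passing out of its chair. C2 on C1 is axial and C10 on N5 is equatorial in the starting chair. OrbMol v2 (a neural network potential) produced the energies and coordinates.

Before any number, the forecaster read N3 as a flattened nitrogen sharing its lone pair with the carbonyl at C7, and N5 as an ordinary pyramidal amine carrying the bulky heteroaryl methyl group. The forecaster took the axial C2 as already relaxed, reasoning that an equatorial methyl would clash with the amide plane at N3, and judged the start a well-settled minimum whose axial penalty stayed small. Leaving the chair meant eclipsing torsions around C8-C4 and C1-C9, yet the softness at N3 and the cheap flattening of N5 argued for a barrier a little under that of a plain carbon ring. Against that stood the need to keep the amide conjugated and to hold C2 away from the amide plane at the crest, which added some strain. The product was pictured as a twist-boat with C2 roughly pseudo-axial and C10 roughly pseudo-equatorial, a form that lost staggering and gained little. The fluorinated tail and the aryl group looked too remote to compensate much, leaving that form clearly uphill of the chair with a sizeable way back.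

Then the calculation, geometry first. The potential was fitted to ωB97M-V in def2-TZVPD. A chair lies at the start and a boat-like form at the end. The total pucker of the ring is 0.56 Å in the chair, 0.62 Å in the transition state and 0.72 Å in the boat-like form. The sum of the three bond angles at N5 goes from about 335° in the chair to 337° at the saddle point and to about 345° in the boat-like form. At the transition state the tilt about N3-C7, counted from flat, comes to about 5°.

Energies next. Counting starts at the starting form, with gas-phase electronic energy. The path out of the chair crosses a saddle point 7.5 kcal/mol above the start. A single initial conformer stands behind the barrier. The guess for the barrier, 9.5 kcal/mol, ended up 2.0 kcal/mol too high. The second minimum sits 6.1 kcal/mol above the first. For end minus start the forecast came to 5.0 kcal/mol, 1.1 kcal/mol too low. Past the crest, the boat-like form holds its place behind a return barrier of 1.4 kcal/mol. At this level, that way back is smaller than the forecaster expected. A note for the next ring of this kind: a chair with an axial group need not be the lower of the ring's two chairs. This is the first leg of a ring inversion; the way on to the other chair was not computed.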